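`c1cccc(c1S(N1C[C@@H](OCc2c1cccc2)n1c2c(nc1)nc(Cl)n[c:3]2[Cl:9])(=O)=O)[N+]([O-])=O.C[NH:7]C`

Two bonds to watch, C3-N7 and C3-Cl9, in this reaction: `c1cccc(c1S(N1C[C@@H](OCc2c1cccc2)n1c2c(nc1)nc(Cl)n[c:3]2[Cl:9])(=O)=O)[N+]([O-])=O.C[NH:7]C>>c1cccc2CO[C@@H](n3c4c(nc(n[c:3]4[NH+:7](C)C)Cl)nc3)CN(S(c3ccccc3[N+](=O)[O-])(=O)=O)c21.[Cl-:9]`. C3-N7 forms. C3-Cl9 breaks. In kind, the step is an attack by a neutral amine at a chlorine-bearing heteroaryl carbon.

I read the left side. C3 belongs to the six-membered ring of the fused bicycle. It carries Cl9 and stands between a ring nitrogen and a ring-fusion carbon. A second chlorine sits on the same ring, on the carbon between the two ring nitrogens, and it stays there on the right side. N7 of the dimethylamine carries two methyl groups and one hydrogen. I read the right side. N7 keeps that hydrogen and bears a formal positive charge, and Cl9 stands alone as chloride. The seven-membered ring and the nitrophenyl sulfonyl group of the substrate are drawn the same on both sides.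

I have four open questions. How high is the barrier of this step? Does its height depend on the kind of energy I quote? From which zero do I count it? Where does the step lead?

I fix the terms now: numbers mean gas-phase electronic energy, counted from the separate molecules, except where stated. The neural network potential OrbMol v2 yielded energies and coordinates.

I take the bare electronic energy. The calculation gives this saddle point an 8.4 kcal/mol barrier above the separated molecules, in electronic energy. A single initial conformer lies behind the barrier.

Now I swap the kind of energy. The treatment of low modes after Grimme gives each vibration an entropy between that of a harmonic oscillator and that of a free rotor, the softer the vibration the closer to the rotor, while zero-point energy and enthalpy stay harmonic. Free energy (1 atm, 298 K, low modes treated after Grimme) in place of electronic energy lifts the barrier from the separate molecules by 14.6 kcal/mol. For the same saddle point I note a 23.0 kcal/mol barrier above the separated molecules, in free energy.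

Now the zero. Two partners give me two places to count from: apart, or joined in the pair they form. The electronic barrier is 6.4 kcal/mol higher from the partners' complex than from the separate molecules. I write down a 14.8 kcal/mol barrier above the two partners' complex, in electronic energy. Beside it stands a 17.8 kcal/mol barrier above the partners' complex, in free energy.

One question remains. This step has a -12.4 kcal/mol reaction energy between the two end minima, the products lying together as an ion pair (a count that starts at the reactant complex), in electronic energy. The potential mimics ωB97M-V/def2-TZVPD. A fit to DFT on like steps lowered the energy of the saddle point by three tenths of a kcal/mol.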